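The first structure is `C[C@@H]1C(N)=C(N)C1(N)N`, written with labels as `C[C@H:3]1[C:1](N)(N)[C:5]([NH2:8])=[C:2]1N`. Its ring has four members, every one of them a carbon. Round the ring stand C3, C1, C5 and C2. C3 bears a methyl group and a hydrogen. C1 bears two amino groups. C5 and C2 bear one amino group each and share the ring's double bond. The nitrogen on C5 is N8. What does the opening step change? In step 1 C1-C3 breaks.

Which molecule does that give? With the ring bond between the methyl-bearing carbon and the diamino carbon gone, the four carbons are left as an open chain, `C/C=C(/N)C(N)=C(N)N`, with labels `C/[CH:3]=[C:2](/N)[C:5](=[C:1](N)N)[NH2:8]`. The chain reads C3, C2, C5, C1. The drawn double bonds have changed places as well. C2-C3 rises to a double bond, C5-C2 drops to a single bond, and C5-C1 rises to a double bond. Each carbon keeps its groups: the methyl group on C3, one amino group on C2 and one on C5, two on C1.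

What does the saddle point of this step look like? The reacting atoms form a ring of four atoms there. On the measures used: the bond orders are of Wiberg's kind, in the IAO basis and the charges are IAO charges, at B3LYP-D3(BJ)/def2-SVP on the data set's geometries. The optimised structure has C1-C3 at 2.26 Å at the saddle point of step 1, with a bond order of 0.43 for C1-C3. Around the other three sides of that ring the calculation finds a bond order of 1.14 for C5-C1, a bond order of 1.45 for C5-C2 and a bond order of 1.23 for C2-C3.

How high does the saddle point of the ring opening stand? A barrier counts from the molecule before its step, optimised on its own; all energies are electronic energies, without zero-point or thermal corrections, at B3LYP-D3/TZVP in the gas phase. The energies are the RGD1 data set's own, at B3LYP-D3/TZVP; the set tied each saddle point to its reaction by a trained classifier and reports no path followed from any of them at a DFT level; bond orders and charges are ours, at B3LYP-D3(BJ)/def2-SVP on its geometries. The data set lists step 1 in the opposite direction: there the side told here as the reactant is listed as the product, and the barrier told here is counted from the data set's own energies of the saddle point and of that side. The computed climb comes out as a barrier of 22.9 kcal/mol for step 1. The ring opening comes with a reaction energy of -19.1 kcal/mol for step 1.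

Where does that leave the open chain, which has one saddle point on either side? From the product of step 1 the way back is lower than the way on: 42.0 kcal/mol back over step 1's saddle point, 67.3 kcal/mol on over step 2's.

What are the labels worth from here on? Which of several like atoms carries a label into the next step is our convention, no finding; otherwise an atom keeps its label throughout.

What does the second step change in `C/[CH:3]=[C:2](/N)[C:5]([NH2:8])=[C:1](N)N`? In this reactant C2 is bonded to C5, and C5 is doubly bonded to C1, the carbon with two amino groups. C5 also holds its amino nitrogen, N8. In step 2 C1-C2 forms and C5-C2 breaks. C2 bears an amino group and the double bond to the methyl-bearing carbon. In the product this whole arm stands on C1.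

Which molecule does that give? It is `C/C=C(/N)C(N)(N)[C-]=[NH2+]`, with labels `C/[CH:3]=[C:2](/N)[C:1](N)(N)[C-:5]=[NH2+:8]`. C1 is bonded to four atoms: two amino nitrogens, C2 and C5. C5 has two neighbours, C1 and N8, and no hydrogen. C5-C1 drops to a single bond, and C5-N8 rises to a double bond. The drawing puts a negative formal charge on C5 and a positive one on N8. There is no ring in the reactant of this step and none in its product.

What has changed between the two outermost structures of the chain? From the first structure to the last, by the labels: C1-C2 is there at the end and was not at the start; C1-C3 and C5-C2 were there at the start and are not at the end.

What does the saddle point of the second step look like? Three of the four reacting atoms, C1, C2 and C5, form a ring there, and the bond from C5 to N8 lies outside it. The forming bond and the breaking bond are found as C1-C2 at 1.90 Å and C5-C2 at 1.92 Å at the saddle point of step 2. This picture has a bond order of 0.48 for C1-C2 and a bond order of 0.43 for C5-C2. Beside them stand a bond order of 1.28 for C5-N8 and a bond order of 1.20 for C5-C1.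

What does the second step cost? In the calculation it carries a barrier of 67.3 kcal/mol for step 2. It comes with a reaction energy of 44.1 kcal/mol for step 2. For the way back there is a reverse barrier of 23.2 kcal/mol for step 2.

What do the numbers say of the two steps laid end to end? The numbers do not say that a molecule would take this road: the data set holds each step as an entry of its own, and the joining is ours: one entry's product is the next entry's reactant, and its energies in the two entries agree within 0.05 kcal/mol.

How is a height on this road made up? The product of step 1 lies 19.1 kcal/mol below the starting molecule; step 2's barrier is 67.3 kcal/mol; so its saddle point lies 48.2 kcal/mol above the starting molecule.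

Which point stands highest? The highest point of this chain is the saddle point of step 2, 48.2 kcal/mol above the starting molecule.

Where does the last structure stand? This chain ends 25.0 kcal/mol above the starting molecule.

And which of the two steps has the largest barrier? Step 2 has the largest barrier, 67.3 kcal/mol, which is also the largest rise to any later saddle point: judged by electronic energy, it is the slowest step of this chain.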